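The bond to be made in `CC(C)(C)[C:3](=[O:8])[N-:4][N+:9]#[C:1]c1ccccc1>>CC(C)(C)[c:3]1[o:8][c:1](-c2ccccc2)[n:9][n:4]1` is C1-O8; none is broken outright, and N4-C3, C1-N9 and C3-O8 change their order. The step drawn here, read from left to right, is a ring closure of an N-acyl nitrile imine to a 1,3,4-oxadiazole. The reactant and the product hold the same atoms, and one molecule becomes one molecule. In the reactant the reacting atoms form an open chain: O8, C3, N4, N9, C1. O8 stands at one end, joined to C3 by a double bond and bearing nothing else. C3 is a carbonyl carbon; besides O8 it carries the tert-butyl group and N4. N4 bears a formal negative charge and has two neighbours, C3 and N9, with no hydrogen on it. N9 bears a formal positive charge and is linked to N4 by a single bond and to C1 by a triple bond. C1 stands at the other end of the chain and carries the phenyl group. The two ends of the chain, O8 and C1, are the atoms that have to meet. C1-O8 forms as a new single bond. C3-O8 drops to a single bond, N4-C3 rises to a double bond, and C1-N9 drops to a double bond. The product holds a five-membered ring and carries no formal charges. In it O8 is bonded to two carbon atoms, C3 bears the tert-butyl group and C1 bears the phenyl group. On geometries from B3LYP-D3(BJ)/def2-SVP throughout: electronic energies in the gas phase, with barriers from the reactant at its lowest located minimum. The barrier of this step: 6.4 kcal/mol at B3LYP-D3(BJ)/def2-SVP; 6.3 kcal/mol at B3LYP-D3(BJ)/def2-TZVP; the move, -0.1 kcal/mol. Eight of ten of the 97 steps of its class computed alike show a move between -0.9 kcal/mol and -0.1 kcal/mol, with a median of -0.2 kcal/mol: this step lies at the upper edge of that span. Between B3LYP-D3(BJ)/def2-SVP and B3LYP-D3(BJ)/def2-TZVP the class's median move is small, -0.2 kcal/mol: on a next step of this class computed alike it is the allowance that counts: 0.7 kcal/mol around the barrier at B3LYP-D3(BJ)/def2-SVP with the median added, as in eight of ten or more of these steps. This step's own sum, 6.2 kcal/mol, misses its barrier at B3LYP-D3(BJ)/def2-TZVP by 0.1 kcal/mol: within the allowance; without the median added the miss is 0.1 kcal/mol; this step is one of the 97 steps counted.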